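How does this ring with four nitrogens take up the alkene, and how high is the barrier on the way?

Let us go slowly, and start with the groups on the reacting atoms in the drawing: `CN(C)[c:3]1[n:9][n:2][cH:8][n:1][n:4]1.C[CH:10]=[CH2:11]>>CN(C)[C@:3]12[N:9]=[N:2][C@H:8]([N:1]=[N:4]1)[CH2:11][C@@H:10]2C`. C3 carries the dimethylamino group, while C8 carries only a hydrogen. The ring has six members, four nitrogens and two carbons. C3 and C8 stand opposite each other. On the other partner, C10 bears the methyl group and C11 is the methylene end. As drawn, C3-C10 and C8-C11 form, so two new carbon-carbon bonds bridge the ring. C10-C11 drops to a single bond. N4-N1 and N9-N2 rise to double bonds, and C3-N4, C3-N9, N1-C8 and N2-C8 drop to single bonds.

As drawn, from left to right, this step is a Diels-Alder reaction of an azine with an alkene or allene.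

From the structures one would expect the dimethylamino group to push electron density into the ring and shrink the accepting lobe at C3. The forecaster reasoned that C8 would keep the larger accepting lobe and that the methyl on C10 would make C11 the more nucleophilic end. The groups on C3 and C10 should also make that pair the more reluctant one. The forecaster expected C8-C11 to change before C3-C10. It reasoned that the path would run in one stage with no intermediate, since the second bond should close smoothly. The forecaster judged that the transition state would sit roughly midway and be central. It reasoned that the group on C3 would deactivate the ring and that the alkene would donate only weakly, so the barrier should be moderately high.

Now to the numbers. By bond order is meant the Wiberg bond order in the IAO basis, by charge the IAO charge. For what comes next, unless the sentence names something else, read every energy as electronic energy at B3LYP-D3(BJ)/def2-SVP in the gas phase and every barrier as measured from the complex of the two partners.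

Watch the pairs C3-C10 and C8-C11: 2% of the way along the stretch of the path in which the bonds change, the electronic energy at B3LYP-D3(BJ)/def2-SVP in the gas phase lies 7.1 kcal/mol above the complex of the two partners; C3-C10 measures 2.70 Å (bond order 0.04), C8-C11 measures 2.51 Å (0.07).

Where does the transition state lie? The transition state comes at 49% of the stretch of the path in which the bonds change. The blind forecast that the transition state would be central holds: judged by how far the bond changes have come at the transition state, 41% on average (under 40% early, over 60% late), the transition state is central; the per cent of the stretch says where it lies on the way, which is another measure.

And how high is the climb? With the energies taken again on those geometries, the calculation arrives at a barrier of 22.5 kcal/mol at ωB97M-V/def2-TZVP//B3LYP-D3(BJ)/def2-SVP in the gas phase, in electronic energy, above the complex of the two partners. Beside it stands a barrier of 20.9 kcal/mol at B3LYP-D3(BJ)/def2-SVP in the gas phase, in electronic energy, above the complex of the two partners. The blind forecast of 25.0 kcal/mol for the barrier in electronic energy above the complex of the two partners at B3LYP-D3(BJ)/def2-SVP in the gas phase lies 4.1 kcal/mol over the calculated value.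

Do C3-C10 and C8-C11 change together or one after the other? The blind forecast that C8-C11 would change before C3-C10 along the path holds: along the path C3-C10 lags behind C8-C11. In terms of the stretch, C8-C11 is half changed at 48% of the stretch of the path in which the bonds change, and C3-C10 is half changed at 66% of that stretch. As to the shape of the path, the blind forecast that the path would run in one stage holds: the path runs in one stage.

Now look again at C3-C10 and C8-C11: 74% of the way along the stretch of the path in which the bonds change, the electronic energy at B3LYP-D3(BJ)/def2-SVP in the gas phase lies 13.8 kcal/mol above the complex of the two partners; C3-C10 measures 2.04 Å (bond order 0.56), C8-C11 measures 1.64 Å (0.84).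

The path goes on beyond the point at 74% of that stretch: the energy there is still 17.6 kcal/mol above the minimum at the product end of the path. The calculation finds a reaction energy of -3.8 kcal/mol at B3LYP-D3(BJ)/def2-SVP in the gas phase, in electronic energy, between the minima at the two ends of the path. This step's reaction energy is better taken from ωB97M-V/def2-TZVP, which on the same geometries gives -12.6 kcal/mol.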